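On the first molecule, `[S-:6][N+:7]#[C:1]C1CCC1`, a cyclobutyl group sits on C1. C1 is triple-bonded to N7, and N7 in turn carries S6, the end atom of the chain. As drawn, N7 has a formal plus charge and S6 a formal minus charge. The cyclobutyl group is a saturated ring of four carbons, with nothing else attached to it. The second molecule, `[CH:5]#[C:4]C(F)(F)F`, is 3,3,3-trifluoropropyne. Its triple bond joins C4 and C5: C4 bears the trifluoromethyl group, and C5 bears a hydrogen.

The whole change, with the reacting atoms labelled, reads `C1CC([C:1]#[N+:7][S-:6])C1.FC(F)(F)[C:4]#[CH:5]>>FC(F)(F)[c:4]1[c:1](C2CCC2)[n:7][s:6][cH:5]1`. The two molecules join at both ends of the chain. At one end, the new bond C1-C4 forms, between the carbon that holds the cyclobutyl group and the carbon that holds the trifluoromethyl group. At the other end, the new bond S6-C5 forms, between the sulfur and the carbon that holds the hydrogen. The triple bond C1-N7 drops to a double bond, and the triple bond C4-C5 drops to a double bond. Every atom of both molecules stays in the product, and nothing is lost.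

The product, `FC(F)(F)[c:4]1[cH:5][s:6][n:7][c:1]1C1CCC1`, is an isothiazole, a five-membered ring of one sulfur, one nitrogen and three carbons. Going round the ring, S6 stays bonded to N7, and N7 to C1. C1 keeps the cyclobutyl group and stands next to the ring nitrogen. C4 keeps the trifluoromethyl group and stands between C1 and C5. C5 keeps its hydrogen and stands next to the ring sulfur. The cyclobutyl and trifluoromethyl groups thus end up on neighbouring ring carbons.

This reaction's class has a card, which rests on 59 reactions of our own computing; each is, as drawn, a 1,3-dipolar cycloaddition of a nitrile sulfide to an alkyne, and has a path that joins its two ends; all of them vary in the group on the nitrile sulfide's carbon and in the group on the triple bond. A barrier counts from the separated molecules; all energies are electronic, at ωB97M-V/def2-TZVP//B3LYP-D3(BJ)/def2-SVP in the gas phase. The card's barriers have a median of 6.8 kcal/mol; eight of ten lie between 5.0 kcal/mol and 13.3 kcal/mol. Tried on its own members, each left out in turn, the median of the others misses the calculated barrier by 3.2 kcal/mol on the mean; 37% of these estimates lie within two kcal/mol. For this reaction the estimate, the median of the other members, is 7.2 kcal/mol. Calculated, the barrier is 5.2 kcal/mol. Among the card's barriers this one lies inside the span that holds eight of ten. The estimate missed by 2.0 kcal/mol, too high; that is smaller than the card's mean error of 3.2 kcal/mol. At the saddle point, for C1-C4 eight of ten of the card's reactions have 2.31 Å to 2.45 Å, the card estimates 2.40 Å, and the calculation gives 2.42 Å; for S6-C5 eight of ten of the card's reactions have 2.55 Å to 2.75 Å, the card estimates 2.65 Å, and the calculation gives 2.65 Å. Judged by how far the bond changes have come, the transition state is early.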